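Let us look at which groups sit on or next to the reacting atoms in `C[C:9](/[CH:8]=[CH:7]\[CH:3]=[C:6](\F)[CH:1]=[CH2:10])=[CH2:11]>>C/[C:9]1=[CH:8]/[CH:7]=[CH:3]\[C:6](F)=[CH:1]/[CH2:10][CH2:11]1`. A methyl group sits on C9, and C9 is joined to the methylene end C11. A fluorine sits on C6, and C6 is joined to C1, which carries the other methylene end, C10. The two methylene ends meet, so C10-C11 forms. Along the chain, C1-C6, C3-C7 and C8-C9 each rise to a double bond, and C10-C1, C6-C3, C7-C8 and C9-C11 each drop to a single bond. The product is drawn with an eight-membered ring.

As drawn, from left to right, this step is an 8 pi electrocyclic ring closure of an octatetraene. The barrier is counted from the lowest conformer of the tetraene; the reactant end of the computed path is a coiled form of the chain that lies above that conformer, so the small height over that end is not the barrier of the reaction.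

How high is the barrier of this step? Which kind of energy do we quote, and from which point do we count it? We need one convention on the board: unless something else is named, an energy here is an electronic energy at ωB97M-V/def2-TZVP on geometries from B3LYP-D3(BJ)/def2-SVP in the gas phase and a barrier is counted from the reactant at its lowest located minimum. Our starting number is a barrier of 14.3 kcal/mol in electronic energy above the reactant at its lowest located minimum at ωB97M-V/def2-TZVP//B3LYP-D3(BJ)/def2-SVP in the gas phase.

Now we walk through the kinds of energy. Zero-point energy comes in next, with a barrier of 14.2 kcal/mol in electronic energy with zero-point energy above the reactant at its lowest located minimum at ωB97M-V/def2-TZVP//B3LYP-D3(BJ)/def2-SVP in the gas phase. At B3LYP-D3(BJ)/def2-SVP in the gas phase, electronic energy with zero-point energy in place of electronic energy moves the barrier, counted from the reactant at its lowest located minimum, by 0.1 kcal/mol: the two values count as about the same. Enthalpy is the next entry, with a barrier of 13.5 kcal/mol in enthalpy above the reactant at its lowest located minimum at ωB97M-V/def2-TZVP//B3LYP-D3(BJ)/def2-SVP in the gas phase. At B3LYP-D3(BJ)/def2-SVP in the gas phase, enthalpy in place of electronic energy moves the barrier, counted from the reactant at its lowest located minimum, by 0.8 kcal/mol: the two values count as about the same.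

The free energy of activation is the free-energy difference between the saddle point and the starting minimum, the quantity that enters the rate of a step in transition state theory. On the board that is a barrier of 15.6 kcal/mol in free energy (harmonic, 1 atm) above the reactant at its lowest located minimum at ωB97M-V/def2-TZVP//B3LYP-D3(BJ)/def2-SVP in the gas phase. At B3LYP-D3(BJ)/def2-SVP in the gas phase, free energy (harmonic, 1 atm) in place of electronic energy raises the barrier, counted from the reactant at its lowest located minimum, by 1.3 kcal/mol. The low modes are the next thing to treat, and here we write a barrier of 15.0 kcal/mol in free energy (low modes after Grimme, 1 atm) above the reactant at its lowest located minimum at ωB97M-V/def2-TZVP//B3LYP-D3(BJ)/def2-SVP in the gas phase. At B3LYP-D3(BJ)/def2-SVP in the gas phase, free energy (low modes after Grimme, 1 atm) in place of electronic energy moves the barrier, counted from the reactant at its lowest located minimum, by 0.7 kcal/mol: the two values count as about the same. The standard state is the remaining item on our list. For the harmonic count we write a barrier of 15.6 kcal/mol in free energy (harmonic, 1 M) above the reactant at its lowest located minimum at ωB97M-V/def2-TZVP//B3LYP-D3(BJ)/def2-SVP in the gas phase. For the low-mode count we write a barrier of 15.0 kcal/mol in free energy (low modes after Grimme, 1 M) above the reactant at its lowest located minimum at ωB97M-V/def2-TZVP//B3LYP-D3(BJ)/def2-SVP in the gas phase.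

Everything so far counts from the lowest conformer. The other starting point is the minimum at the reactant end of the path, and from there we write a barrier of 6.0 kcal/mol in electronic energy above the minimum at the reactant end of the path at ωB97M-V/def2-TZVP//B3LYP-D3(BJ)/def2-SVP in the gas phase.

Where does the step lead? The step has a reaction energy of -23.6 kcal/mol in electronic energy between the minima at the two ends of the path at B3LYP-D3(BJ)/def2-SVP in the gas phase. It also has a reaction energy of -26.4 kcal/mol in electronic energy between the minima at the two ends of the path at ωB97M-V/def2-TZVP//B3LYP-D3(BJ)/def2-SVP in the gas phase.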